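Which bonds have to be made and broken in `O=c1o[cH:1][cH:5][cH:8][c:9]1F.O=[N+]([O-])c1ccc([C:2]#[CH:7])cc1>>O=C1O[C@@H:1]2[CH:5]=[CH:8][C@@:9]1(F)[C:2](c1ccc([N+](=O)[O-])cc1)=[CH:7]2`, and what is each molecule on the two sides of the arrow?

The step drawn here, read from left to right, is a Diels-Alder reaction of a 2-pyrone with an alkyne.

Two bonds have to be made, C9-C2 and C1-C7, and neither is present on the left side. No bond is drawn as breaking outright, and no atom leaves: both reactants end up in the one product. C2-C7 is a triple bond in the alkyne and a double bond in the product. In the pyrone, C5-C1 drops to a single bond, C9-C8 drops to a single bond, and C8-C5 rises to a double bond.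

The first reactant is a six-membered cyclic ester: a ring oxygen, a carbonyl carbon bonded to it, and four further ring carbons. Its ring oxygen is bonded to C1, which carries a hydrogen, and C9, at the other end of the reacting stretch, carries fluorine and is bonded to the carbonyl carbon. The second reactant is a terminal alkyne: C7 carries a hydrogen, and C2 carries a phenyl ring with a nitro group para to the alkyne. The product is a bicyclic lactone with C1 and C9 as bridgeheads, linked by three bridges of two atoms each: the ring oxygen with the carbonyl carbon, C5 with C8, and C7 with C2. C9 has four neighbours there: fluorine, the carbonyl carbon, C8 and C2. C1 has a hydrogen, the ring oxygen, C5 and C7.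

Reaction energies are differences between the separate, relaxed molecules of the two sides; one set of geometries, optimised at B3LYP-D3(BJ)/def2-SVP, serves both levels; electronic energies in the gas phase are used throughout.

From B3LYP-D3(BJ)/def2-SVP to B3LYP-D3(BJ)/def2-TZVP this step's reaction energy goes from -37.4 kcal/mol to -29.8 kcal/mol, a shift of +7.6 kcal/mol.

Among the 389 steps counted for this class, shifts run from +6.3 kcal/mol to +8.0 kcal/mol in eight cases of ten, with a median of +7.0 kcal/mol; this step is among those counted and lies inside that span.

On a further step of the class, add 7.0 kcal/mol to its reaction energy at B3LYP-D3(BJ)/def2-SVP to estimate the one at B3LYP-D3(BJ)/def2-TZVP; the margin is 1.0 kcal/mol, as far as that span reaches from the median; what the margin covers is the shift's spread among the counted steps, not the error of either level.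

Applied to this step, the rule turns -37.4 kcal/mol into -30.4 kcal/mol (plus 7.0 kcal/mol), against -29.8 kcal/mol at B3LYP-D3(BJ)/def2-TZVP, a gap of 0.6 kcal/mol, inside the margin. With the geometries unchanged, a better level, ωB97M-V/def2-TZVP, gives this step a reaction energy of -39.5 kcal/mol.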